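Start from the drawings. The dipole `CC[C:6]#[N+:1][O-:8]` carries an ethyl group on C6, then N1 with a formal positive charge and O8 with a formal negative one. The partner `C/[CH:5]=[CH:4]/C=O` has a methyl group on C5 and the aldehyde group on C4, placed trans across the double bond. In `CC[C:6]1=[N:1][O:8][C@@H:5](C)[C@@H:4]1C=O` both ends of the dipole are tied to the alkene carbons: C6-C4 forms and O8-C5 forms. The triple bond C6-N1 drops to a double bond, and C4-C5 drops to a single bond. At the transition state the reacting atoms form a ring of five, with the enal s-trans.

Before any number, the blind reasoning. The forecaster reasoned that both new bonds would close in one transition state. It thought the aldehyde group should make the alkene a good partner for a nitrile oxide. It also argued that joining the dipole carbon to the carbon next to the aldehyde would be the less natural orientation, so the climb should cost somewhat extra. The forecaster expected a strongly favourable reaction energy, since it pictured two pi bonds traded for two sigma bonds. The forecaster assumed that the lost conjugation of the aldehyde with the double bond would take a bit away from that.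

Convention for these notes: what follows is electronic energy at ωB97M-V/def2-TZVP on geometries from B3LYP-D3(BJ)/def2-SVP in the gas phase wherever nothing else is named, with each barrier counted from the separated molecules. On that footing the saddle point has a 9.2 kcal/mol barrier in electronic energy above the separated molecules at ωB97M-V/def2-TZVP//B3LYP-D3(BJ)/def2-SVP in the gas phase. On the height of the climb, the blind forecast of 14.5 kcal/mol for the barrier in electronic energy above the separated molecules at ωB97M-V/def2-TZVP//B3LYP-D3(BJ)/def2-SVP in the gas phase was 5.3 kcal/mol too high. Across the whole step the calculation finds a reaction energy in electronic energy between the separate, relaxed molecules of the two sides at ωB97M-V/def2-TZVP//B3LYP-D3(BJ)/def2-SVP in the gas phase that comes to -44.6 kcal/mol. The blind forecast of -42.0 kcal/mol for the reaction energy in electronic energy between the separate, relaxed molecules of the two sides at ωB97M-V/def2-TZVP//B3LYP-D3(BJ)/def2-SVP in the gas phase was 2.6 kcal/mol too high.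

Now the same saddle point in other kinds of energy. With vibrations in their ground state included, I get a 10.2 kcal/mol barrier in electronic energy with zero-point energy above the separated molecules at ωB97M-V/def2-TZVP//B3LYP-D3(BJ)/def2-SVP in the gas phase. The enthalpy of activation is the enthalpy of the transition state minus that of the starting point, meaning electronic energy plus zero-point energy plus the thermal terms. Here that is a 9.6 kcal/mol barrier in enthalpy above the separated molecules at ωB97M-V/def2-TZVP//B3LYP-D3(BJ)/def2-SVP in the gas phase. The next kind is a 22.8 kcal/mol barrier in free energy (harmonic, 1 atm) above the separated molecules at ωB97M-V/def2-TZVP//B3LYP-D3(BJ)/def2-SVP in the gas phase. Treating the soft vibrations differently leaves a 23.4 kcal/mol barrier in free energy (low modes after Grimme, 1 atm) above the separated molecules at ωB97M-V/def2-TZVP//B3LYP-D3(BJ)/def2-SVP in the gas phase. Changing the standard state of the harmonic value produces a 20.9 kcal/mol barrier in free energy (harmonic, 1 M) above the separated molecules at ωB97M-V/def2-TZVP//B3LYP-D3(BJ)/def2-SVP in the gas phase.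

Last question: from where is the barrier counted? The two partners can form a complex ahead of the saddle point, and from there the same structure shows a 16.7 kcal/mol barrier in electronic energy above the complex of the two partners at ωB97M-V/def2-TZVP//B3LYP-D3(BJ)/def2-SVP in the gas phase. The matching value to keep beside it is an 18.9 kcal/mol barrier in free energy (harmonic, 1 M) above the complex of the two partners at ωB97M-V/def2-TZVP//B3LYP-D3(BJ)/def2-SVP in the gas phase.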